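In `CC[N+:1](=[CH2:8])[O-:7].C/[CH:4]=[CH:6]/C>>CC[N:1]1[CH2:8][C@@H:4](C)[C@H:6](C)[O:7]1`, the bonds to make are C8-C4 and O7-C6. C8-N1 drops to a single bond, and C4-C6 drops to a single bond. As drawn, from left to right, this step is a 1,3-dipolar cycloaddition of a nitrone to an alkene. The nitrone `[CH2:8]=[N+:1]([O-:7])CC` has a positive charge on N1 and a negative charge on O7; N1 also carries an ethyl group, and C8 is a methylene end. In the alkene `C/[CH:4]=[CH:6]/C`, C4 and C6 each bear one methyl group and one hydrogen, with the two methyl groups trans across the double bond. The product `CC[N:1]1[CH2:8][C@@H:4](C)[C@H:6](C)[O:7]1` is a neutral ring of five atoms, running N1, C8, C4, C6, O7, and C4 and C6 are its two stereocentres. The barriers told here are electronic energies, all at B3LYP-D3(BJ)/def2-SVP; the geometries are those optimised in the gas phase, and a solvent model enters by single-point energies on them; every barrier is taken from the separated molecules. From the gas phase to a conductor-like polarizable continuum model of acetonitrile this step's barrier goes from 11.3 kcal/mol to 13.8 kcal/mol; that makes a shift of +2.5 kcal/mol. Among the steps counted for the class, 489 in all, the barrier shifts by a median of +3.0 kcal/mol, in eight of ten steps by +1.6 kcal/mol to +4.4 kcal/mol; this step, itself counted, lies within that span. Turning to a further step of this class, the estimate of the barrier in the conductor-like model of acetonitrile is the value in the gas phase plus 3.0 kcal/mol, plus or minus 1.4 kcal/mol, the span's greatest distance from the median; the margin speaks of the shift alone and leaves open whether the continuum model is right. For the step at hand, 11.3 kcal/mol plus 3.0 kcal/mol gives 14.3 kcal/mol, and the calculation in the conductor-like model of acetonitrile has 13.8 kcal/mol, and that leaves 0.5 kcal/mol, inside the margin; the barrier in the gas phase, left as it is, lies 2.5 kcal/mol from the value computed in the conductor-like model of acetonitrile.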